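`[H]/[N:5]=[C:8](/[CH:3]=[C:2]=[O:7])[CH:6]=C`

Student: What does putting a methyl group in place of hydrogen on C3 do to the barrier of this vinyl shift?

Tutor: Start with what the drawings show. In the hydrogen member the reactant is `[H]/[N:5]=[C:8](/[CH:3]=[C:2]=[O:7])[CH:6]=C`, and the whole step is `[H]/[N:5]=[C:8](/[CH:3]=[C:2]=[O:7])[CH:6]=C>>C=[CH:6][C:2](=[O:7])[CH:3]=[C:8]=[NH:5]`. C8 is the imine carbon, doubly bonded to N5, and it carries the vinyl group through C6. C3 joins C8 to C2, the ketene carbon that bears O7. In the step C8-C6 breaks and C6-C2 forms, and the vinyl group ends up on the carbonyl carbon of `C=CC(=O)C=C=N`. The methyl member, `[H]/[N:5]=[C:8](/[C:3](C)=[C:2]=[O:7])[CH:6]=C`, is the same skeleton with a methyl group on C3. C3 itself takes no new bond to C6 and gives none up. It is bonded directly to both C8 and C2, the two atoms between which C6 travels, and at the transition state C6, C8, C3 and C2 form a ring of four atoms.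

From the structures alone a forecaster reasoned as follows. It expected the middle carbon of the three-atom framework to matter little electronically. The forecaster thought the methyl group would instead take up room beside the passing vinyl carbon at the bridged transition state. The flat reactant should not share that penalty, in the forecaster's view. It therefore expected the hydrogen member to have the lower barrier, with a gap that should stay small.

Before any energy, the convention: what follows is electronic energy at ωB97M-V/def2-TZVP on geometries from B3LYP-D3(BJ)/def2-SVP in the gas phase wherever nothing else is named, with each barrier counted from the minimum at the reactant end of the path. On which member sits where, the blind forecast that the hydrogen member would have the lower barrier does not hold: the barrier in electronic energy above the minimum at the reactant end of the path at ωB97M-V/def2-TZVP//B3LYP-D3(BJ)/def2-SVP in the gas phase for the hydrogen member, 52.4 kcal/mol, is higher than that for the methyl member, 51.0 kcal/mol. Stated from one member to the other, the barrier in electronic energy above the minimum at the reactant end of the path at ωB97M-V/def2-TZVP//B3LYP-D3(BJ)/def2-SVP in the gas phase of the methyl member lies 1.4 kcal/mol below that of the hydrogen member. The blind forecast of 1.5 kcal/mol for the gap by which the hydrogen member would lie below the other, both barriers taken in electronic energy above the minimum at the reactant end of the path at ωB97M-V/def2-TZVP//B3LYP-D3(BJ)/def2-SVP in the gas phase, came out 2.9 kcal/mol too large.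

Now to the transition states themselves. A word on the yardstick: bond orders are Wiberg bond orders in the IAO basis, at B3LYP-D3(BJ)/def2-SVP. The methyl group stands next to both ends of the migration. The bonds to ask about are C8-C6 and C6-C2, and for them the two members are about the same in the mean share of their change in bond order that the two forming and breaking bonds have made, the share of its change in bond order that C6-C2 has made, the share of its change in bond order that C8-C6 has made and the synchronicity, all at the transition state. As to the place of the saddle point along the path, the transition state is central in both members. Where the step ends is the next question, and here the reaction energy in electronic energy between the minima at the two ends of the path at ωB97M-V/def2-TZVP//B3LYP-D3(BJ)/def2-SVP in the gas phase for the hydrogen member, 4.9 kcal/mol, and that for the methyl member, 4.3 kcal/mol, are about the same.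

Finally, the level used for the geometries has barriers of its own. There the calculation finds a barrier for the hydrogen member of 47.3 kcal/mol in electronic energy above the minimum at the reactant end of the path at B3LYP-D3(BJ)/def2-SVP in the gas phase. Beside it stands a barrier for the methyl member of 45.7 kcal/mol in electronic energy above the minimum at the reactant end of the path at B3LYP-D3(BJ)/def2-SVP in the gas phase.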